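`COc1ccc(-c2ccc(-[c:5]3[n:9][s:6][c:1](=O)[o:8]3)o2)cc1`

As drawn, the reacting ring carries a single substituent, on C5: a furan, joined through a carbon next to the furan oxygen, while the other carbon next to that oxygen bears a phenyl ring with a methoxy group para to the furan. The step as drawn is `COc1ccc(-c2ccc(-[c:5]3[n:9][s:6][c:1](=O)[o:8]3)o2)cc1>>COc1ccc(-c2ccc([C:5]#[N+:9][S-:6])o2)cc1.O=[C:1]=[O:8]`. The step drawn here, read from left to right, is a loss of carbon dioxide from a 1,3,4-oxathiazol-2-one to a nitrile sulfide.

The starting material `COc1ccc(-c2ccc(-[c:5]3[n:9][s:6][c:1](=O)[o:8]3)o2)cc1` is a chain of three rings in a row: the methoxyphenyl ring, the furan, and the reacting ring of five atoms. Going round that ring, the atoms are C5, N9, S6, C1 and O8, with O8 joined back to C5. C1 sits between S6 and O8 and carries the carbonyl oxygen. C5 is bonded to N9, O8 and the furan carbon, and it bears no hydrogen. N9 and S6 bear no substituent at all: the nitrogen has only C5 and S6 as neighbours, and the sulfur has only N9 and C1. Two bonds break, and they share no atom: C5-O8 is lost and S6-C1 is lost. The ring is thereby cut into two pieces. C1, O8 and the carbonyl oxygen leave as `O=[C:1]=[O:8]`, in which C1-O8 rises to a double bond. The other piece is `COc1ccc(-c2ccc([C:5]#[N+:9][S-:6])o2)cc1`, in which C5-N9 rises to a triple bond, N9 bears a formal positive charge, and S6 stands at the end of the chain with a formal negative charge. No bond in the furan or the phenyl ring changes.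

On geometries from B3LYP-D3(BJ)/def2-SVP throughout: electronic energies in the gas phase, with barriers from the reactant at its lowest located minimum. This step's barrier is 34.4 kcal/mol at B3LYP-D3(BJ)/def2-SVP and 33.4 kcal/mol at B3LYP-D3(BJ)/def2-TZVP: it moves by -1.0 kcal/mol. Of its class 170 steps are computed alike: for them that move has a median of -0.6 kcal/mol, and eight of ten lie between -1.0 kcal/mol and -0.3 kcal/mol: this step lies at the lower edge of that span. Add the class's median to a barrier at B3LYP-D3(BJ)/def2-SVP: in eight of ten or more of these steps the sum lay within 0.4 kcal/mol of the barrier at B3LYP-D3(BJ)/def2-TZVP; on a next step of the class allow for as much. On this step itself 34.4 kcal/mol with the median added gives 33.8 kcal/mol, 0.4 kcal/mol from the 33.4 kcal/mol at B3LYP-D3(BJ)/def2-TZVP: within that allowance; without the median added the miss is 1.0 kcal/mol; this step is one of the 170 steps counted. This step's barrier is better taken from ωB97M-V/def2-TZVP, which on the same geometries gives 41.8 kcal/mol.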